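Take a look at the groups around the reacting atoms in this drawing: `C1C([C@@H]2[C@@]3(C1)[C@H]([C@H](O)[C@@](C[C@@H](OC(=O)CSc1nc([c:2]c(OC[CH:1]=[CH2:6])n1)NC(=O)[C@@H](N)C(C)C)[C@@]2([C@H](C)CC3)C)(C=C)C)C)=O>>O(C(=O)CSc1nc([c:2]2[CH2:6][CH:1]COc2n1)NC(=O)[C@H](C(C)C)N)[C@@H]1C[C@](C=C)(C)[C@@H](O)[C@@H]([C@]23CC[C@@H](C)[C@@]1([C@@H]3C(CC2)=O)C)C`. You find C2 on the pyrimidine ring, carrying the unpaired electron. Its two ring neighbours bear the amide nitrogen and the allyl ether oxygen. Past that oxygen you meet a methylene, then C1, then the terminal alkene carbon C6.

In kind, the step is a closure of a six-membered ring by an aryl radical on an allyl group.

Which bonds matter? C6-C2 forms, and C6-C1 becomes a single bond. In the product the unpaired electron sits on C1.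

What would you expect from the structures alone? The forecaster reasoned that an aryl radical would be very reactive and poorly stabilized. It reasoned that the step should be strongly exothermic, with an early transition state and a long forming bond. It argued that the short tether would add a penalty to the barrier. You would then expect a barrier above that of a simple intermolecular addition. The forecaster thought the ring geometry would pull the partners together, so the forming bond should be slightly shorter than in an unconstrained addition.

Now the transition state. How far apart are the two carbons there? The optimised structure shows C6-C2 at 2.30 Å at the saddle point. The guess of 2.32 Å for C6-C2 was 0.02 Å too long. And the alkene bond? Here you have C6-C1 of length 1.32 Å at the path's reactant end, C6-C1 measuring 1.35 Å in the transition structure and C6-C1 measuring 1.48 Å at the end of the path.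

How high does the barrier lie? For the energies, note that the scale is gas-phase electronic energy, from the minimum on the reactant side. A neural network potential named OrbMol v2 provided the geometries and energies. The calculation shows a barrier that comes to 7.1 kcal/mol. The blind forecast of 8.0 kcal/mol for the barrier came out 0.9 kcal/mol too high. A single initial conformer lies behind the barrier.

Where does the step finish? For this ring closure you get a reaction energy that comes to -36.7 kcal/mol between the path's two minima. The potential stands in for ωB97M-V/def2-TZVPD.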